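Note to self, this step from the structures up. The drawn reaction is `FC(F)(F)C(F)(F)c1c[c:1]([O:6][CH2:4][CH:9]=[CH2:5])[cH:2][cH:10][cH:3]1>>FC(F)(F)C(F)(F)C1=C[C:1](=[O:6])[C@@H:2]([CH2:5][CH:9]=[CH2:4])[CH:10]=[CH:3]1`. On the left, C1 is a benzene ring carbon carrying O6, and O6 carries an allyl chain: C4 is the methylene on oxygen, C9 the middle carbon, C5 the terminal methylene of the double bond. C2 is a ring neighbour of C1 and carries a hydrogen. Going on round the ring from C2 come C10 and C3, then the carbon with the pentafluoroethyl group, which is para to C2 and meta to C1. The other ring neighbour of C1 is unlabelled and stands between C1 and that carbon.

On the right the six-membered carbon ring is still there, but it is now a cyclohexadienone. C1 is the carbonyl carbon and O6 its oxygen. C2 is a saturated carbon with its hydrogen and the allyl chain, tied on through C5. The chain has turned end for end: C5 is the methylene on the ring, C9 the middle carbon, C4 the terminal methylene. So this is a Claisen rearrangement of an allyl aryl ether, with the chain moving from O6 to C2.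

Now the bonds. Counting along them, C2, C1, O6, C4, C9 and C5 make a chain of six atoms with C2 and C5 at its ends. C2-C5 forms and O6-C4 breaks. Along the chain, C1-O6 rises to a double bond, C4-C9 rises to a double bond, C2-C1 drops to a single bond and C9-C5 drops to a single bond. Beyond the chain, C2-C10 drops to a single bond and C10-C3 rises to a double bond. The dienone's other ring double bond stands between the carbon with the pentafluoroethyl group and the unlabelled ring carbon. At the saddle point the six chain atoms form a ring in a boat shape, and C2-C10 and C10-C3 lie outside it.

Each number in a solvent rests on single points at the gas-phase geometries, in electronic energy at B3LYP-D3(BJ)/def2-SVP, and is set against the gas phase; the barrier is counted from the minimum at the reactant end of the path; up to 0.5 kcal/mol counts as about the same. The calculation finds a barrier of 38.0 kcal/mol in the gas phase. In acetonitrile the conductor-like model lowers the barrier by 2.2 kcal/mol and SMD lowers it by 1.7 kcal/mol. In toluene the conductor-like model lowers the barrier by 1.1 kcal/mol and SMD lowers it by 0.8 kcal/mol. Acetonitrile leaves the barrier 1.1 kcal/mol below where toluene leaves it, both in the conductor-like model. By charge is meant the IAO charge. The labelled atoms are the ring carbons C1, C2, C10 and C3, the oxygen O6 and the allyl carbons C4, C9 and C5, and the bonds that change at them are C2-C5, O6-C4, C1-O6, C4-C9, C2-C1, C9-C5, C2-C10 and C10-C3. At the transition state the labelled atoms bear 0.22 e more charge, signs aside, than at the reactant end of the path. Of every 100 steps computed alike whose labelled atoms bear over 0.10 e more charge, signs aside, at the transition state, acetonitrile in the conductor-like model lowers the barrier in 71, leaves it about the same in 20 and raises it in 9: this step is one of the 71 with the lower barrier; in SMD acetonitrile lowers this step's barrier.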